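`CC(C)(C1CCCC1)[c:9]1[n:6][s:7][c:3](=O)[o:2]1>>CC(C)(C1CCCC1)[C:9]#[N+:6][S-:7].O=[C:3]=[O:2]`

`CCC(=O)C(C)(C)[c:9]1[n:6][s:7][c:3](=O)[o:2]1>>CCC(=O)C(C)(C)[C:9]#[N+:6][S-:7].O=[C:3]=[O:2]`

Each of the two reactions drawn here, read from left to right, is a loss of carbon dioxide from a 1,3,4-oxathiazol-2-one to a nitrile sulfide.

Same in the cyclopentyl member and the propanoyl member: a five-membered ring of one oxygen, one sulfur, one nitrogen and two carbons, with a carbonyl oxygen outside the ring. Going round it: C9, N6, S7, C3, O2, and back to C9. C3 is the carbonyl carbon, bonded to S7 and O2. C9 carries a carbon with two methyl groups on it.

Two bonds break, C9-O2 and S7-C3, and no bond forms. In the drawn products, C9-N6 is a triple bond and C3-O2 is a double bond. N6 and S7 stay bonded, with a formal plus charge on N6 and a formal minus charge on S7.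

The one change is the remaining group on the dimethyl carbon. In the cyclopentyl member it is a saturated carbon ring, joined through one ring carbon. In the propanoyl member it is a ketone carbonyl with an ethyl end. The dimethyl carbon stands between this group and C9, and the group sits on no atom that loses a bond.

Each reaction gives carbon dioxide, made of C3, O2 and the carbonyl oxygen, plus a nitrile sulfide that keeps C9, N6, S7 and the whole substituent.

Both kinds of energy are computed on one set of geometries, optimised at B3LYP-D3(BJ)/def2-SVP, with the harmonic frequencies from there; a gap is called only where it is larger than 1.0 kcal/mol; all barriers here come from one level, B3LYP-D3(BJ)/def2-SVP, in the gas phase; the two barriers have the same kind of zero: the reactant at its lowest located minimum; a zero-point-corrected energy holds the electronic energy and the zero-point energy of the harmonic vibrations.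

In electronic energy one finds a barrier of 30.9 kcal/mol for the cyclopentyl member and of 31.9 kcal/mol for the propanoyl member; at 1.0 kcal/mol apart the two are too close to call.

In the zero-point-corrected energy, the cyclopentyl member has a barrier of 28.8 kcal/mol and the propanoyl member one of 29.9 kcal/mol: the two lie 1.1 kcal/mol apart, and the cyclopentyl member has the lower barrier.

With the change of the kind of energy the cyclopentyl member's barrier moves by -2.1 kcal/mol and the propanoyl member's by -2.0 kcal/mol; taken as the propanoyl member's barrier less the cyclopentyl member's, the gap is +1.0 kcal/mol in electronic energy and +1.1 kcal/mol in the zero-point-corrected energy, a move of 0.1 kcal/mol.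

With 189 pairs of 157 reactions of this class counted, the sizes of the moves have these medians: 2.1 kcal/mol for a barrier, 0.1 kcal/mol for a gap; for eight of ten gaps the move is 0.1 kcal/mol or less; among the 73 pairs with a called gap in electronic energy the order is the same in the zero-point-corrected energy for 69, the other way round for none and too close to call for 4; the count takes in this pair too.

When a further pair of the class is taken up, what the gap is in electronic energy serves as the estimate in the zero-point-corrected energy, and eight of ten stay within 0.1 kcal/mol of that; a single barrier is another matter: its median move, 2.1 kcal/mol, is at least twice the gap's, 0.1 kcal/mol; the 0.1 kcal/mol comes from the spread of the gaps' moves and says nothing of the error of the harmonic treatment.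

The gap of this pair moves by 0.1 kcal/mol, which lies within the 0.1 kcal/mol that covers eight cases of ten; in electronic energy the two are too close to call; in the zero-point-corrected energy the cyclopentyl member has the lower barrier.

How often such an estimate holds was counted on some computed cases of the class; for further cases it may hold less often.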